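Question: for the step `CC(=O)[C:3]([C:7](C)=[O:4])=[C:1]=[O:8].C[C:5](C(F)(F)F)=[O:9]>>CC(=O)[C:3]1=[C:7](C)[O:4][C@:5](C)(C(F)(F)F)[O:9][C:1]1=[O:8]`, how long are the two forming bonds at the transition state, how high is the barrier, and where on the path does the transition state stand?

On seeing the structures, the forecaster thought that the ketene carbon C1 would be the most electrophilic site of the system, and it reasoned that the two acetyl groups flanking C3 would pull still more electron density out of the ketene.

As drawn, from left to right, this step is a [4+2] cycloaddition of an alpha-oxoketene with a carbonyl compound to a 1,3-dioxin-4-one.

Partner A is `CC(=O)[C:3](=[C:1]=[O:8])[C:7](C)=[O:4]`, which bears C1, C3, O4, C7 and O8, and partner B is `C[C:5](=[O:9])C(F)(F)F`, which bears C5 and O9. C3 carries an acetyl group and is joined to C1 and C7. C7 carries a methyl group and O4, and C1 carries O8. C5 carries a methyl group, the trifluoromethyl group and O9. The chain of O4, C7, C3 and C1 in partner A takes up C5 and O9 of partner B. The product is drawn with a six-membered ring. Two bonds form in the step, O4-C5 and C1-O9. O4-C7, C3-C1 and C5-O9 each drop to a single bond, and C7-C3 rises to a double bond. C1 keeps O8 as its carbonyl oxygen.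

The forecaster reasoned that O9 would be the natural nucleophile toward C1, even with the neighbouring trifluoromethyl group deactivating it somewhat as a donor. It reasoned that C1-O9 should therefore form first and lead the reaction. The forecaster thought that O4 would be only a modestly basic oxygen, and it expected O4-C5 to lag on that account. The forecaster argued that C5 would become strongly attractive only once negative charge gathered on the ketene side. The forecaster expected the trifluoromethyl group to make C5 quite electrophilic, so the lagging bond should not be extremely long. Even so, O4-C5 should stay much longer than C1-O9 at the transition state, and C1-O9 should already be well along toward a full bond. For the barrier, the forecaster reasoned that a highly reactive ketene and a ketone activated by the trifluoromethyl group should ease the climb. It expected the loss of entropy and the partial charge separation to keep the barrier from being trivial. The forecaster pictured one bond largely formed and the other partly formed, and it concluded that the transition state would be central.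

Now the calculation, beginning with the geometry. The optimised structure has O4-C5 measuring 2.06 Å at the transition state. The forecast of 2.30 Å for O4-C5 came out 0.24 Å too long. The second new bond appears as C1-O9 measuring 2.05 Å. The forecast of 1.75 Å for C1-O9 came out 0.30 Å too short. Set side by side, O4-C5 at the transition state, 2.06 Å, and C1-O9, 2.05 Å, are about the same. The finished ring has O4-C5 measuring 1.42 Å at the product end of the path and C1-O9 measuring 1.39 Å.

The energies come next. Energies are given in electronic energy at B3LYP-D3(BJ)/def2-SVP in the gas phase, unless something else is named, and a barrier is counted from the separated molecules. Over the whole step the calculation gives a -31.9 kcal/mol reaction energy in electronic energy between the separate, relaxed molecules of the two sides at B3LYP-D3(BJ)/def2-SVP in the gas phase. The climb to the transition state appears as a barrier in electronic energy above the complex of the two partners at B3LYP-D3(BJ)/def2-SVP in the gas phase that comes to 7.6 kcal/mol. Counted from the complex of the two partners the barrier in electronic energy at B3LYP-D3(BJ)/def2-SVP in the gas phase is 9.6 kcal/mol higher than counted from the separated molecules. Keep basis-set superposition in mind: with a double-zeta basis, partners that sit close use each other's basis functions, so the complex and the saddle point both come out a few kcal/mol too low relative to the separated molecules. Split into its parts, the 13.7 kcal/mol of electronic energy to distort partner A, the 5.0 kcal/mol of electronic energy to distort partner B and the electronic interaction energy of -20.7 kcal/mol between them add up to the barrier of -2.0 kcal/mol in electronic energy above the separated molecules at B3LYP-D3(BJ)/def2-SVP in the gas phase. The blind forecast of 16.0 kcal/mol for the barrier in electronic energy above the separated molecules at B3LYP-D3(BJ)/def2-SVP in the gas phase came out 18.0 kcal/mol too high.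

What remains is the place of the transition state on the path. The bond orders are of Wiberg's kind, in the IAO basis and the charges are IAO charges. The forming bonds stand as O4-C5 with a bond order of 0.23 at the transition state and C1-O9 with a bond order of 0.23. Beside them come C7-C3 with a bond order of 1.15, O4-C7 with a bond order of 1.61 and C3-C1 with a bond order of 1.36. The two remaining entries are C5-O9 with a bond order of 1.62 and C1-O8 with a bond order of 2.09. Along the path the bonds change in one stage. Along the path O4-C5 and C1-O9 change together, with a synchronicity of 0.99 at the transition state. O4-C5 stands at 24% of its change in bond order at the transition state, and C1-O9 stands at 23% of its change in bond order. On average the two forming bonds stand at 23% of their change in bond order. The blind forecast that the transition state would be central does not hold: this is an early transition state.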